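The ring in which the bonds change, in `[H]/[N:4]=[CH:5]/[N:3](N)[C:7]#N>>N#[C:7][NH:4]/[CH:5]=[N:3]/N`, holds four atoms at the saddle point: N3, C5, N4 and C7. The bonds that change in this step: a carbon-nitrogen bond forms, a carbon-nitrogen bond breaks, a carbon-nitrogen single bond becomes a double bond and a carbon-nitrogen double bond becomes a single bond; the members of its class, steps that start from one molecule, drawn from a public data set and recomputed here, share this pattern. The sorting looks at the changing bonds and at which of them share an atom, at nothing beyond in the molecule; the members hold up to 9 non-hydrogen atoms.

The reactant is built around C5, a carbon that bears one hydrogen and stands between two nitrogens. On one side, C5 is joined to N4 by a double bond, and N4 bears one hydrogen. On the other side, C5 is joined to N3 by a single bond. N3 has three single bonds: one to C5, one to the nitrogen of an amino group and one to C7. C7 is the carbon of a cyano group, with a triple bond to its end nitrogen. Reactant and product are isomers, and neither carries a formal charge. C7 changes its nitrogen partner in this step: the N3-C7 bond breaks and the N4-C7 bond forms. Between these two nitrogens, the N3-C5 bond rises to a double bond and the C5-N4 bond drops to a single bond. New in the product is a cyano group on N4, beside that atom's hydrogen, and a double bond from C5 to N3, whose remaining single bond goes to the amino group.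

In this class one molecule passes through the saddle point; its barriers here are measured from the minimum at the reactant end of the path, at B3LYP-D3(BJ)/def2-SVP, on that level's own geometries and harmonic frequencies, the gas ideal at 1 atm, 298.15 K. Zero-point energy, thermal enthalpy and entropy all change on the way up; the first two changes, and minus the temperature times the third, make the electronic barrier a free energy of activation. -0.9 kcal/mol: that is the correction of this step, whose barrier is 43.8 kcal/mol in electronic energy and 42.9 kcal/mol in free energy. In the 76 steps counted for this class the median correction is -1.8 kcal/mol, four in five from -3.2 kcal/mol to -0.7 kcal/mol; this step's correction lies inside that range. To estimate a further step of this class, take 1.8 kcal/mol off its electronic barrier and expect to be within 1.4 kcal/mol, as for at least four in five counted steps. Here: 43.8 kcal/mol less 1.8 kcal/mol leaves 42.0 kcal/mol, against 42.9 kcal/mol computed: 0.9 kcal/mol apart, inside the margin.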